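The problem as it is set: consider the rearrangement `O/[CH:7]=[C:1](/O)N/[CH:3]=[CH:9]/[CH3:4]>>O[CH2:7][C:1]1(O)N[CH:3]1[CH:9]=[CH2:4]`, in which one open-chain molecule gives one molecule with a three-membered ring. How high is the barrier, and which of the two bonds to the transferred hydrogen, C4-H4 or C7-H4, is further along at the transition state? On the convention of the answer: the level is B3LYP-D3/TZVP in the gas phase and the energies are given in electronic energy, unless something else is named; a barrier is counted from the reactant as the data set optimised it on its own. The energies are the RGD1 data set's own, at B3LYP-D3/TZVP; the set assigned the saddle point to this reaction with a trained classifier and reports no path followed from it at a DFT level; bond orders and charges are ours, at B3LYP-D3(BJ)/def2-SVP on the data set's geometries.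

The solution begins with the drawn structures. In the reactant `[CH3:4]/[CH:9]=[CH:3]/N/[C:1](O)=[CH:7]\O`, C1 carries a hydroxyl group and the nitrogen and is doubly bonded to C7, which carries the other hydroxyl group. The nitrogen is also bonded to C3, and C3 is doubly bonded to C9, which bears the methyl carbon C4. In the product `[CH2:4]=[CH:9][CH:3]1N[C:1]1(O)[CH2:7]O`, C1, C3 and the nitrogen make up a three-membered ring, C7 has become a saturated carbon bearing the former H4, and a vinyl group hangs on C3. Three bonds are therefore made or unmade: C1-C3 forms, C7-H4 forms, and C4-H4 breaks. The double bonds adjust accordingly. C4-C9 rises to a double bond, C3-C9 drops to a single bond, and C1-C7 drops to a single bond. The reacting atoms C1, C3, C9, C4, H4 and C7 form a ring of six atoms at the transition state.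

What would one expect from the structures alone? The forecaster reasoned that the reactant is stabilised by conjugation running over both hydroxyl groups, the nitrogen lone pair and both double bonds. It reasoned that the product gives up this conjugation and must also pay for a small ring, so the barrier should be high. The forecaster judged the cyclic arrangement to be large and poorly overlapped, and it thought the hydroxyl-bearing carbons would be reluctant partners for a new bond. For the geometry, the forecaster pictured the ring bond as still long but clearly forming. The hydrogen was expected to sit roughly between its two carbons, somewhat closer to the new one.

For the height of the step, the calculation gives a barrier of 67.6 kcal/mol in electronic energy at B3LYP-D3/TZVP in the gas phase (above the reactant as the data set optimised it on its own). On this quantity, the blind forecast of 58.0 kcal/mol for the barrier in electronic energy at B3LYP-D3/TZVP in the gas phase (above the reactant as the data set optimised it on its own) came out 9.6 kcal/mol too low. The two sides are separated by a reaction energy of 14.8 kcal/mol in electronic energy at B3LYP-D3/TZVP in the gas phase (between the molecules of the two sides, each as the data set optimised it on its own). For the back reaction the calculation gives a reverse barrier of 52.9 kcal/mol in electronic energy at B3LYP-D3/TZVP in the gas phase (above the product as the data set optimised it on its own).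

The next question is where the atoms stand at the saddle point. The calculated geometry has C7-H4 at 1.47 Å and C1-C3 at 1.96 Å and C4-H4 at 1.45 Å at the transition state. On the hydrogen's new bond, the forecast of 1.45 Å for C7-H4 came out 0.02 Å too short, which counts as a hit. On the ring bond, the forecast of 2.05 Å for C1-C3 came out 0.09 Å too long, which counts as a hit.

Distances alone do not say how far a bond has changed, and bond orders are the tool for that. Their definition here: charges are IAO charges and bond orders are Wiberg bond orders in the IAO basis, at B3LYP-D3(BJ)/def2-SVP on the data set's geometries. For the hydrogen transfer the calculation gives a C4-H4 bond order of 0.47 at the transition state and a C7-H4 bond order of 0.45. As shares of the change between the two sides, C4-H4 has made 51% of its change in bond order, and C7-H4 has made 48% of its change in bond order. On the question as it was posed: at the transition state, C4-H4 and C7-H4 are about equally far along. For the ring closure, C1-C3 has made 36% of its change in bond order at the transition state. The three bonds of the carbon frame that shift their order show a C4-C9 bond order of 1.35, a C3-C9 bond order of 1.50 and a C1-C7 bond order of 1.30. As to the position of the whole, on average the three forming and breaking bonds stand at 45% of their change in bond order, and the saddle point is central.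

The answer: a barrier of 67.6 kcal/mol in electronic energy at B3LYP-D3/TZVP in the gas phase (above the reactant as the data set optimised it on its own); C4-H4 and C7-H4 equally far along at the transition state.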